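`CS[CH:7]=[C:4]=O.FC(F)(F)c1cccc([CH:5]=[O:1])c1`

I start with what sits on the reacting atoms. A methylthio group sits on C7. C7 is doubly bonded to C4, and C4 carries a doubly bonded oxygen. C5 is an aldehyde carbon, doubly bonded to O1. An aryl ring sits on C5, and that ring carries a trifluoromethyl group at the meta position. Now the step as drawn: `CS[CH:7]=[C:4]=O.FC(F)(F)c1cccc([CH:5]=[O:1])c1>>CS[C@H:7]1[C:4](=O)[O:1][C@@H:5]1c1cccc(C(F)(F)F)c1`. C7-C5 forms. C4-O1 forms. C7-C4 drops to a single bond. C5-O1 drops to a single bond. The drawn product has a ring of four atoms. As drawn, from left to right, this step is a [2+2] cycloaddition of a ketene with a carbonyl compound to a beta-lactone.

I take the forecaster's reasoning next. The forecaster reasoned that the methylthio group would push electron density into the ketene. C7 should then be a soft nucleophile. C4 should stay electrophilic. The forecaster thought the trifluoromethyl group would make C5 a better electrophile and O1 a poorer nucleophile. It concluded that C7 should attack C5 and that O1 should then close onto C4. C7-C5 would therefore change before C4-O1. The forecaster assumed that charge separation would be costly. It expected no genuine intermediate, only one transition state and a single stage. The forecaster pictured C7-C5 advanced and C4-O1 still long at that transition state. That geometry should place it midway, and the forecaster judged it central. The forecaster reasoned that an unactivated aldehyde would be a poor partner. It thought the matched pairing would ease the climb. The forecaster inferred a barrier height from these two points.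

I commit to the path now. The level is B3LYP-D3(BJ)/def2-SVP in the gas phase and the energies are given in electronic energy, unless something else is named; a barrier is counted from the complex of the two partners. The bond orders are of Wiberg's kind, in the IAO basis. I check the two new bonds, C7-C5 and C4-O1, and at 25% of the stretch of the path in which the bonds change the electronic energy at B3LYP-D3(BJ)/def2-SVP in the gas phase is 18.8 kcal/mol above the complex of the two partners, with C7-C5 at 2.67 Å (bond order 0.15), C4-O1 at 1.68 Å (0.53).

Where does the transition state lie? The transition state lies at 24% of the stretch of the path in which the bonds change. The blind forecast that the transition state would be central does not hold: judged by how far the bond changes have come, the transition state is early.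

How high is the barrier? The climb comes out as an 18.8 kcal/mol barrier in electronic energy above the complex of the two partners at B3LYP-D3(BJ)/def2-SVP in the gas phase. Beside it stands a 25.1 kcal/mol barrier in electronic energy above the complex of the two partners at ωB97M-V/def2-TZVP//B3LYP-D3(BJ)/def2-SVP in the gas phase. The blind forecast of 28.0 kcal/mol for the barrier in electronic energy above the complex of the two partners at B3LYP-D3(BJ)/def2-SVP in the gas phase lies 9.2 kcal/mol over the calculated value.

Do the two bonds change together or one after the other? The blind forecast that C7-C5 would change before C4-O1 along the path does not hold: along the path C7-C5 lags behind C4-O1. C4-O1 is half changed at 25% of the stretch of the path in which the bonds change, and C7-C5 is half changed at 67% of that stretch.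

Does the path run in one stage? The blind forecast that the path would run in one stage holds: the path has a single stage.

I look at C7-C5 and C4-O1 again, and at 75% of the stretch of the path in which the bonds change the electronic energy at B3LYP-D3(BJ)/def2-SVP in the gas phase is 11.0 kcal/mol above the complex of the two partners, with C7-C5 at 2.10 Å (bond order 0.58), C4-O1 at 1.39 Å (0.95). At 75% of that stretch the path is not yet at its end: the energy there lies 32.5 kcal/mol above the minimum at the product end of the path. The calculation gives a reaction energy of -21.5 kcal/mol in electronic energy between the minima at the two ends of the path at B3LYP-D3(BJ)/def2-SVP in the gas phase.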